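At the reactant end of the path, before any bond has started to change, the step stands as `Br[C:4]#[N+:2][O-:8].CS(=O)(=O)[C:7]#[N:1]>>CS(=O)(=O)[c:7]1[o:8][n:2][c:4](Br)[n:1]1`.

As drawn, from left to right, this step is a 1,3-dipolar cycloaddition of a nitrile oxide to a nitrile.

What is the left-hand molecule? It is a chain of four heavy atoms: a bromine on C4, C4 joined to N2 by a triple bond, and N2 joined to O8 by a single bond. N2 carries a formal plus charge and O8 a formal minus charge. C4 and O8 are the two ends of the three-atom unit, with N2 in its middle.

What is its partner? It holds a triple bond as well, between C7 and N1. C7 bears a methylsulfonyl group: the sulfur is bonded to C7, to a methyl group and to two oxygens, each drawn with a double bond. N1 is a bare end and carries no substituent. The molecule has no formal charges.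

Which bonds form? Two bonds form, C4-N1 and O8-C7. Each end of the three-atom unit meets one end of the other triple bond, so the carbon that holds the bromine is joined to the bare nitrogen, and the oxygen is joined to the carbon that holds the sulfonyl group.

Which bonds break? None is drawn as breaking, and no atom leaves. C4-N2 and N1-C7 are triple bonds on the left of the arrow and ring bonds on the right. N2-O8 joins the same two atoms on both sides.

What does the product look like? It is a single neutral molecule, drawn with one five-membered ring, an oxadiazole, which holds two nitrogens, one oxygen and two carbons. The formal charges of the left-hand molecule are gone.

What stands on the reacting atoms? The bromine stays on C4 and the methylsulfonyl group stays on C7, on both sides of the arrow. N1, N2 and O8 bear no group at all. The new bond C4-N1 thus has the bromine next to it at its carbon end, and the new bond O8-C7 has the sulfonyl group next to it at its carbon end.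

What shape do the reacting atoms take between the two ends? At the saddle point C4, N2, O8, C7 and N1 form a ring of five atoms.

Counted from the complex of the two partners, the energies are electronic, at B3LYP-D3(BJ)/def2-SVP in the gas phase; how far a bond has come is measured by the share made of its change in Wiberg bond order from end to end of the path. This step's barrier is 12.8 kcal/mol and its reaction energy -52.8 kcal/mol. The saddle point has C4-N1 at 2.10 Å (bond order 0.28) and O8-C7 at 2.19 Å (bond order 0.23). The 59 steps of its class, computed alike, have a median of 21% for how far the two forming bonds have come at the saddle point, and eight of ten lie between 19% and 23%; here it is 21% on the mean: this step lies inside that span. Of these steps the half with a reaction energy of -52.5 kcal/mol or under has its saddle points at a median of 20%, the other half at 22%: in this class the bonds have come less far at the saddle points of the more downhill steps; this step is of the more downhill half. Three classes computed alike, in the order of their median reaction energies, each with that median and with the median of how far the bonds have come at its saddle points: this step's own class, 59 steps: -52.5 kcal/mol, 21%; 62 steps of the kind a 1,3-dipolar cycloaddition of a nitrone to an imine: -12.4 kcal/mol, 44%; 60 steps of the kind a four-centre elimination of a hydrogen halide: +14.1 kcal/mol, 50%. Eight of ten or more of the steps of this step's class keep within 2 points of its median; allow for as much on a next step of the class; less far the more downhill that next step is.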